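Bonds to make and break, read off `CC(=O)c1ccc([CH2:6][CH2:2][S@:9](C)=[O:5])cc1>>CC(=O)c1ccc([CH:6]=[CH2:2])cc1.C[S:9][OH:5]`: H6-O5 forms, H6-C6 breaks and C2-S9 breaks. The step drawn here, read from left to right, is a sulfoxide syn elimination.

Walking through the atoms: C6 is the carbon attached to the ring, and it holds H6. The ring also carries an acetyl group, which stays untouched on both sides of the arrow. C2 is the next carbon along the chain, and it is bonded to S9. S9 carries a methyl group and O5. So hydrogen H6 goes from carbon to oxygen, while sulfur parts from C2 and keeps both O5 and its methyl group. C6 and C2 are directly bonded, and C6-C2 rises to a double bond, while S9-O5 drops to a single bond. The right side holds two molecules: `[CH2:2]=[CH:6]c1ccc(C(C)=O)cc1`, with C6 and C2 joined by that double bond, and `C[S:9][OH:5]`, where S9 holds the methyl group and O5, and O5 holds the former H6.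

All of that comes from the drawing. What it costs is another matter. The saddle point of this step and the minima on both sides were optimised at B3LYP-D3(BJ)/def2-SVP, and every other level below is a single point on those geometries. Open points for my later self: how much does the barrier differ from one level to another? In which direction does each shift go? What does the reaction energy come to at each level?

Convention for these notes: unless something else is named, an energy here is an electronic energy at B3LYP-D3(BJ)/def2-SVP in the gas phase and a barrier is counted from the reactant at its lowest located minimum.

Shifts go before barriers, so that the differences stand on their own. From B3LYP-D3(BJ)/def2-SVP to M06-2X/6-31G(d)//B3LYP-D3(BJ)/def2-SVP the barrier, counted from the reactant at its lowest located minimum, rises by 6.6 kcal/mol; both barriers are in electronic energy in the gas phase. Same saddle point, same minima, second single point: from B3LYP-D3(BJ)/def2-SVP to PBE0-D3(BJ)/def2-TZVP//B3LYP-D3(BJ)/def2-SVP the barrier, counted from the reactant at its lowest located minimum, rises by 6.8 kcal/mol; both barriers are in electronic energy in the gas phase. The third single point uses those structures again: from B3LYP-D3(BJ)/def2-SVP to ωB97M-V/def2-TZVP//B3LYP-D3(BJ)/def2-SVP the barrier, counted from the reactant at its lowest located minimum, rises by 10.9 kcal/mol; both barriers are in electronic energy in the gas phase.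

Now the barriers themselves, in that same order. The optimisation level starts the series with a barrier of 22.8 kcal/mol in electronic energy above the reactant at its lowest located minimum at B3LYP-D3(BJ)/def2-SVP in the gas phase. The first single point gives a barrier of 29.4 kcal/mol in electronic energy above the reactant at its lowest located minimum at M06-2X/6-31G(d)//B3LYP-D3(BJ)/def2-SVP in the gas phase. For the second single point the calculation has a barrier of 29.6 kcal/mol in electronic energy above the reactant at its lowest located minimum at PBE0-D3(BJ)/def2-TZVP//B3LYP-D3(BJ)/def2-SVP in the gas phase. That leaves the third single point, with a barrier of 33.7 kcal/mol in electronic energy above the reactant at its lowest located minimum at ωB97M-V/def2-TZVP//B3LYP-D3(BJ)/def2-SVP in the gas phase.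

Next come the two sides of the step, with the levels in the same order again. The optimisation level has a reaction energy that comes to 10.9 kcal/mol in electronic energy between the separate, relaxed molecules of the two sides at B3LYP-D3(BJ)/def2-SVP in the gas phase. The first single point yields a reaction energy that comes to 13.8 kcal/mol in electronic energy between the separate, relaxed molecules of the two sides at M06-2X/6-31G(d)//B3LYP-D3(BJ)/def2-SVP in the gas phase. The second one comes with a reaction energy that comes to 22.1 kcal/mol in electronic energy between the separate, relaxed molecules of the two sides at PBE0-D3(BJ)/def2-TZVP//B3LYP-D3(BJ)/def2-SVP in the gas phase. The third single point closes the series with a reaction energy that comes to 18.3 kcal/mol in electronic energy between the separate, relaxed molecules of the two sides at ωB97M-V/def2-TZVP//B3LYP-D3(BJ)/def2-SVP in the gas phase.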